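Let us start at the board with the frontier orbitals of the two molecules in this reaction: `C/[CH:6]=[N+:1]1/CCC(=O)[N-:9]1.C1C[C:8](=[O:7])C1>>C[C@H:6]1[N:1]2CCC(=O)[N:9]2[C:8]2(CCC2)[O:7]1`. The step drawn here, read from left to right, is a 1,3-dipolar cycloaddition of an azomethine imine to a carbonyl group. Partner A is `C/[CH:6]=[N+:1]1/CCC(=O)[N-:9]1`, which bears N1, C6 and N9, and partner B is `[O:7]=[C:8]1CCC1`, which bears O7 and C8. Before we write any number, one convention: unless the sentence names something else, read every energy as electronic energy at B3LYP-D3(BJ)/def2-SVP in the gas phase and every barrier as measured from the complex of the two partners. Partner A brings the HOMO of partner A at -6.0 eV at B3LYP-D3(BJ)/def2-SVP and the LUMO of partner A at -1.4 eV at B3LYP-D3(BJ)/def2-SVP. Partner B brings the HOMO of partner B at -6.8 eV at B3LYP-D3(BJ)/def2-SVP and the LUMO of partner B at -0.8 eV at B3LYP-D3(BJ)/def2-SVP. Pairing occupied with empty orbitals in both directions, the gap from the HOMO of partner A to the LUMO of partner B at B3LYP-D3(BJ)/def2-SVP, 5.2 eV, and the gap from the HOMO of partner B to the LUMO of partner A at B3LYP-D3(BJ)/def2-SVP, 5.4 eV, are about the same.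

Now let us read what the drawing asks of us. Partner A is a five-membered ring, and that ring holds a carbonyl group. N1 carries the formal positive charge and N9 the formal negative charge, and the two nitrogens are bonded to each other. N9 is also bonded to the carbonyl carbon of that ring. C6 stands outside the ring, double-bonded to N1, and it carries a methyl group and one hydrogen. Partner B is a four-membered ring. Its ring carbon C8 carries O7 by a double bond. Two bonds form, C6-O7 and N9-C8. C6-N1 drops to a single bond, and O7-C8 drops to a single bond. In the product neither nitrogen carries a formal charge.

So the questions are these. How far has each new bond come at the saddle point? How far have the two drawn double bonds gone? Which partner gives electrons to the other? What does each partner pay to take its shape? How high is the climb, and where does the step end?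

The saddle point has a single imaginary frequency of 453i cm-1, and the optimised structure there has C6-O7 at 1.91 Å and N9-C8 at 1.99 Å at the transition state. The same two bonds in the new ring show C6-O7 at 1.42 Å at the product end of the path and N9-C8 at 1.45 Å. We now turn to bond orders, and by bond order is meant the Wiberg bond order in the IAO basis, by charge the IAO charge. The pair of new bonds shows a C6-O7 bond order of 0.40 at the transition state and an N9-C8 bond order of 0.45. The two drawn double bonds show a C6-N1 bond order of 1.36 and an O7-C8 bond order of 1.39. The two forming bonds have made 44% of their change in bond order on average, with a synchronicity of 0.95 at the transition state. This is a central transition state, and the path runs in one stage.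

Now the electrons: which partner gives? On partner A we compare N9, with -0.39 e on N9 at the reactant end of the path and -0.30 e on N9 at the transition state. On partner B we compare C8, with 0.40 e on C8 at the reactant end of the path and 0.33 e on C8 at the transition state.

What does it cost to bend each molecule into shape? The electronic distortion energy of partner B at B3LYP-D3(BJ)/def2-SVP in the gas phase, 15.8 kcal/mol, is smaller than that of partner A, 22.3 kcal/mol. Against that stands an electronic interaction energy of -32.9 kcal/mol between the two distorted partners at the transition state at B3LYP-D3(BJ)/def2-SVP in the gas phase.

How high is the climb, then? One set of structures, the saddle point and the minima on both sides as optimised at B3LYP-D3(BJ)/def2-SVP, gives a barrier in electronic energy above the complex of the two partners in the gas phase of 19.4 kcal/mol at B3LYP-D3(BJ)/def2-SVP, 22.4 kcal/mol at B3LYP-D3(BJ)/def2-TZVP, 18.0 kcal/mol at M06-2X/6-31G(d) and 21.4 kcal/mol at ωB97X-D/6-311+G(d,p). And where does the step end? The calculation gives a reaction energy of -8.0 kcal/mol in electronic energy between the minima at the two ends of the path at B3LYP-D3(BJ)/def2-SVP in the gas phase.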